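Structures first, and the groups around the reacting atoms: `N(/N=C(/[CH2:2][C@H:1](c1c2ccccc2ccc1)[O:8][C:7](C)=[O:4])N)=C\c1ccc(cc1)C>>[OH:4][C:7](C)=[O:8].c12ccccc1cccc2/[CH:1]=[CH:2]/C(N)=N/N=C/c1ccc(C)cc1`

C1 carries a hydrogen, the naphthyl ring and the acetate oxygen O8. C2 is the neighbouring methylene carbon, and it holds H2. On its other side C2 is bonded to the carbon that bears the amino group and a carbon-nitrogen double bond. C7 is the acetate carbon, with O4 as its carbonyl oxygen. Beyond the two nitrogens stand a second carbon-nitrogen double bond and a methyl-bearing benzene ring.

In kind, the step is a loss of acetic acid from an acetate.

Reading both sides: O4-H2 forms, O8-C1 breaks and C2-H2 breaks. C7-O4 turns into a single bond, C7-O8 turns into a double bond and C1-C2 becomes a double bond.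

From the structures, the forecaster reasoned that the O8-C1 cleavage would run ahead of the proton transfer. That should leave C1 with considerable cationic character and the departing acetate with negative charge. The forecaster reasoned that the naphthyl ring should delocalize this positive charge very well, which should lengthen the breaking bond at the saddle point and lower the barrier. The forecaster argued that the neighbouring carbon-nitrogen double bond should make H2 more acidic than an ordinary alkyl hydrogen. Conjugation of the new alkene on both sides should add further stabilization. The forecaster reasoned that the gas phase would offer no medium to stabilize the charge, and it expected this to keep the barrier up. The forecaster expected only moderate stretching of C2-H2 because a strongly basic oxygen would take an acidic hydrogen.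

Now the geometries. The reactant has an O8-C1 distance of 1.46 Å at the reactant end of the path and C2-H2 at 1.09 Å at the path's reactant end. The product side has O4-H2 of length 1.01 Å in the path's last minimum. The calculated saddle geometry has O4-H2 of length 1.24 Å and O8-C1 at 1.94 Å and C2-H2 at 1.36 Å in the transition state. For the breaking carbon-oxygen bond, the forecast of 2.30 Å for O8-C1 proved 0.36 Å too long. The guess of 1.30 Å for C2-H2 turned out 0.06 Å too short.

Wiberg bond orders were computed with GFN2-xTB. How far have the bonds changed at the saddle point? The calculation finds an O4-H2 bond order of 0.41 at the transition state, an O8-C1 bond order of 0.35 and a C2-H2 bond order of 0.40. The neighbouring bonds show a C7-O4 bond order of 1.40, a C7-O8 bond order of 1.49 and a C1-C2 bond order of 1.28.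

On to the energy. Barriers count from the reactant-side minimum, in gas-phase electronic energy. OrbMol v2 (a neural network potential) gave both geometries and energies. The potential was built to copy ωB97M-V/def2-TZVPD. A small network trained on related steps at the potential's target DFT level corrected the electronic energies. How high is the step? The calculation arrives at an activation barrier of 42.9 kcal/mol. The blind guess of 37.0 kcal/mol for the barrier was 5.9 kcal/mol too low. For the balance between the two sides, the computed figure is an energy change of 0.2 kcal/mol, from one end of the path to the other, the products staying together as one complex. A single initial conformer stands behind the barrier. The electronic energies include no zero-point energy, while a hydrogen moves in this step. Not drawn is a hydrogen bond at the end, from the former H2 to an imine nitrogen.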